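Notes to self on this ring contraction, structures first. The reactant `C[CH:8]1N[CH:4]=[CH:3][CH:9]=[C:5]1[NH2:2]` is a six-membered ring holding one nitrogen. C8 carries the methyl group and is bonded to the ring nitrogen on one side and to C5 on the other. C5 bears the amino group N2 and is drawn with a double bond to C9. C9 is singly bonded to C3, and C3 is doubly bonded to C4, which closes the ring back to the ring nitrogen.

The product `C[CH:8]1N[CH:4]1/[CH:3]=[CH:9]\[C-:5]=[NH2+:2]` looks very different. C8, the ring nitrogen and C4 now make a three-membered ring, with the methyl group still on C8. From C4 hangs a chain through C3 and C9 to C5, and that chain ends in N2. C5 is drawn with a negative formal charge and N2 with a positive one.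

Reading the two drawings against each other gives the bookkeeping. C8-C4 forms. C8-C5 breaks. C5-N2 rises to a double bond, C5-C9 drops to a single bond, C4-C3 drops to a single bond, and C9-C3 rises to a double bond. At the saddle point the reacting atoms form a ring of five atoms.

The saddle point and the minima on both sides of it were optimised at B3LYP-D3(BJ)/def2-SVP, and each of the other levels is a single point on those geometries. Questions to keep in mind: how high is the barrier for trading a six-membered ring for a three-membered one with separated formal charges? How much does that number move when the level changes? Which way does each change of level push it?

Convention before any energy: barriers are counted from the minimum at the reactant end of the path; unless something else is named they are given in electronic energy, in the gas phase, at B3LYP-D3(BJ)/def2-SVP.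

Shifts come ahead of the absolute values. Staying with the same basis set, set against B3LYP-D3(BJ)/def2-SVP, B3LYP/def2-SVP//B3LYP-D3(BJ)/def2-SVP lowers the barrier, counted from the minimum at the reactant end of the path, by 1.6 kcal/mol, both in electronic energy in the gas phase. Moving on to the next level in line, set against B3LYP-D3(BJ)/def2-SVP, M06-2X/def2-TZVP//B3LYP-D3(BJ)/def2-SVP raises the barrier, counted from the minimum at the reactant end of the path, by 1.3 kcal/mol, both in electronic energy in the gas phase.

Now the barriers themselves, levels in the same order. As the reference, the geometry's own level has a 102.2 kcal/mol barrier in electronic energy above the minimum at the reactant end of the path at B3LYP-D3(BJ)/def2-SVP in the gas phase. Next comes a 100.6 kcal/mol barrier in electronic energy above the minimum at the reactant end of the path at B3LYP/def2-SVP//B3LYP-D3(BJ)/def2-SVP in the gas phase. After that the step shows a 103.5 kcal/mol barrier in electronic energy above the minimum at the reactant end of the path at M06-2X/def2-TZVP//B3LYP-D3(BJ)/def2-SVP in the gas phase. The remaining level returns a 103.2 kcal/mol barrier in electronic energy above the minimum at the reactant end of the path at ωB97M-V/def2-TZVP//B3LYP-D3(BJ)/def2-SVP in the gas phase.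

Reaction energies get their own paragraph, again in that order. The calculation finds a reaction energy in electronic energy between the minima at the two ends of the path at B3LYP-D3(BJ)/def2-SVP in the gas phase that comes to 65.8 kcal/mol. The second entry is a reaction energy in electronic energy between the minima at the two ends of the path at B3LYP/def2-SVP//B3LYP-D3(BJ)/def2-SVP in the gas phase that comes to 64.4 kcal/mol. Third in line stands a reaction energy in electronic energy between the minima at the two ends of the path at M06-2X/def2-TZVP//B3LYP-D3(BJ)/def2-SVP in the gas phase that comes to 63.1 kcal/mol. Closing the set is a reaction energy in electronic energy between the minima at the two ends of the path at ωB97M-V/def2-TZVP//B3LYP-D3(BJ)/def2-SVP in the gas phase that comes to 63.2 kcal/mol.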